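`c1cc2c(cc1[C:6](CCCC1CC1)=[O:2])CCO2.[RuH:3]<-1<-2<-3<-4<-5<-6(<-[cH]7[cH]6[cH]5[cH]2[cH]3[cH]74)[N](CC[NH2:4]1)S(=O)(=O)C`

The groups next to the metal answer your question of how this ketone takes up hydrogen: Ru3 carries the hydride H3, and its amine nitrogen N4 carries the proton H4. Here is the step, a ruthenium hydride complex meeting an aryl ketone: `c1cc2c(cc1[C:6](CCCC1CC1)=[O:2])CCO2.[RuH:3]<-1<-2<-3<-4<-5<-6(<-[cH]7[cH]6[cH]5[cH]2[cH]3[cH]74)[N](CC[NH2:4]1)S(=O)(=O)C>>c1cc2c(cc1[C@H:6](CCCC1CC1)[OH:2])CCO2.[Ru:3]<-1<-2<-3<-4<-56(<-[cH]7[cH]5[cH]1[cH]2[cH]4[cH]73)[N](S(=O)(=O)C)CC[NH:4]6`. An arrow in the drawing shows a ligand atom that lends electrons to the metal, and arrows from neighbouring carbons stand together for one side-on hold. At the start Ru3 bears benzene and a mesylated ethylenediamine. The partner is a ketone with C6-O2 as its carbonyl; C6 carries a dihydrobenzofuran ring system on one side and a chain ending in a cyclopropyl group on the other. OrbMol v2 (a neural network potential) produced both geometries and energies. Now read the labels on both sides of the step. As drawn, the step is a transfer of two hydrogens, one from ruthenium and one from nitrogen, to a carbonyl group. As the drawing has it, C6-H3 and O2-H4 form, and Ru3-H3 and N4-H4 break. The end of the drawing holds a secondary alcohol at C6, beside a ruthenium complex that keeps its benzene ring and its chelate.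

The drawing leaves some questions open. Do the partners sit apart or together? How do they lie against each other? What do the bond lengths look like at each point? Do both hydrogens cross in one passage, or does the hydride go first?

Take the two minima first. The two drawn molecules lie together as one complex at the start and at the end. The aromatic ring on C6 faces the ring ligand of Ru3, and the opposite arrangement was not computed. No bond lengths are given for the start and the end, as too few were checked.

The transition state carries the detail. Follow the hydride first, on its way from the metal to the carbonyl carbon. Ru3-H3 is 1.82 Å in the transition structure, and C6-H3 is 1.22 Å in the transition structure. Then follow the proton, on its way from the amine to the carbonyl oxygen. N4-H4 is 1.22 Å in the transition structure, and at the saddle point O2-H4 comes to 1.28 Å. The carbonyl and the chelate complete the frame. O2-C6 measures 1.33 Å at the saddle point, and Ru3-N4 is 2.09 Å at the saddle point. Both hydrogens travel along their own paths between the heavy atoms. The angle Ru3-H3-C6 is 149° in the transition state, and the angle N4-H4-O2 is 165° in the transition state. Put these lengths together and the passage takes shape. The hydride still bridges metal and carbon at the transition state, nearer to carbon, while the proton is on the move. A stop on the way, at an ion pair in which only the hydride has moved, is not ruled out by this method, and it would mean a second saddle point.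

Now for the energies. OrbMol v2 was fitted to ωB97M-V/def2-TZVPD, and a small network taught at this level on like steps corrected its electronic energies. Zero-point energy is left out of the electronic energies, and a hydrogen moves in this step. The measure is gas-phase electronic energy, from the starting form. Between the minima the path crosses a saddle point 17.0 kcal/mol above the start. A single arrangement and conformer of the partners was followed, and a lower one is not ruled out. The second minimum sits 4.2 kcal/mol above the first, which leaves a return barrier of 12.8 kcal/mol. The account stops with the alcohol still sitting beside the ruthenium complex. Only this one step of the cycle was calculated.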